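I begin with what is drawn: `c1c(c(Cl)ccc1/C=C/c1cc(cc([c:4]1[O-:8])Cl)Cl)Cl.[Br:6][CH2:3]C=C>>Clc1c(Cl)cc(/C=C/c2[c:4]([O:8][CH2:3]C=C)c(cc(Cl)c2)Cl)cc1.[Br-:6]`. O8 carries the formal negative charge and is bonded to ring carbon C4. One ring neighbour of C4 bears a chlorine. The other bears the alkene that links to the second chlorinated ring. C3 is a methylene carbon. It holds Br6 and a vinyl group. O8-C3 forms and C3-Br6 breaks in the same step.

As drawn, the step is a halide displacement at carbon by an aryloxide.

How high is the barrier at this one saddle point? Which number belongs to which kind of energy? From which zero do I count? I take these in turn.

I fix my terms: barriers count from the isolated molecules, as gas-phase electronic energy, where nothing else is named. The neural network potential OrbMol v2 provided the energies and coordinates.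

The calculation gives this step a barrier that comes to 4.9 kcal/mol in electronic energy above the separate molecules. Now I leave bare electronic energy and turn to free energy. In the treatment of low modes after Grimme, each vibration's entropy lies between that of a harmonic oscillator and that of a free rotor, a softer vibration standing closer to the rotor, while zero-point energy and enthalpy stay harmonic. With that treatment the step has a barrier that comes to 18.7 kcal/mol in free energy (298 K, 1 atm, low modes treated after Grimme) above the separated molecules. The barrier counted from the separate molecules grows by 13.8 kcal/mol as free energy replaces electronic energy. The path was followed from a single starting conformer.

Now I change the zero and keep the saddle point. The two partners can be counted apart or held as a pair. In the calculation the second count gives a barrier that comes to 15.7 kcal/mol in electronic energy above the complex of both partners. Counting from the two partners' complex instead of the separate molecules adds 10.8 kcal/mol to the electronic barrier. The same saddle point also carries a barrier that comes to 16.9 kcal/mol in free energy above the complex of the two partners. The potential imitates ωB97M-V in def2-TZVPD.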